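How high is the barrier when the aryl ring of this molecule swings past the benzothiophene? The answer begins at the drawing.

`N(C(c1sc2[c:1]([c:2](-[c:8]3[c:6]([Cl:5])cc(c[cH:3]3)Cl)[cH:4]cc2)[cH:10]1)=O)C[C@H](N)C(O)=O`

An amino acid carries, on its side chain, a methylene group and then an amide nitrogen. The amide carbonyl sits on the thiophene ring of a benzothiophene, at the carbon bonded to sulfur. The benzene ring of that benzothiophene bears a dichlorophenyl group through the bond C2-C8. The energies and coordinates stem from OrbMol v2, a neural network potential. The moving part is the dichlorophenyl ring, which turns about C2-C8 against the benzothiophene and its amino acid arm. No bond forms or breaks: this is a turn about the bond that joins two aromatic rings, through the flat form. Next to the axis, C1 belongs to a fused ring, C4 bears a hydrogen, C6 bears a chlorine and C3 bears a hydrogen. The fused ring brings a further atom into play: H10, on the thiophene carbon bonded to C1. The remaining chlorine sits on the ring carbon opposite C8, away from the passage. Going through the plane brings C1 past C3 and C4 past C6. A second flat form, C1 beside C6, was left out.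

The drawing leaves several matters open. What angle do the ring planes make at the start, and what remains of it at the saddle point? Which contacts open up during the passage? Does the bond C2-C8 respond, and do the angles at C2 give way? How high does the energy climb, and does the end lie above the start?

The shape at each point comes before the energies. The angle between the two ring planes goes from about 65° at the start to 2° in the transition state and to about 65° at the end. The torsion C1-C2-C8-C6 measures -177° at the saddle. Where C1 passes C3, the nearest approach is H10···H3 at 1.62 Å. Where C4 passes C6, the nearest approach is H4···Cl5 at 2.19 Å. C2-C8 is 1.49 Å at the start, 1.51 Å in the transition structure and 1.49 Å at the end. At the start the angle C4-C2-C8 is 121°, at the saddle point 120°, at the end 121°.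

The scale is gas-phase electronic energy, from the starting form, unless said otherwise. The calculation places a 17.5 kcal/mol barrier in electronic energy on this passage. A single initial conformer lies behind the barrier. Adding thermal terms gives a barrier of 18.2 kcal/mol in free energy at 298 K, low modes after Grimme. End minus start is 0.1 kcal/mol in electronic energy, too little to call one the lower. The free energy of the step at 298 K comes to 0.1 kcal/mol. The potential stands in for ωB97M-V in def2-TZVPD.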